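`C[C:2](C)=[C:8]=O.c1csc([C:5]#[CH:6])c1`

The bonds we have to make, reading this drawing on the board, are C2-C6 and C8-C5: `C[C:2](C)=[C:8]=O.c1csc([C:5]#[CH:6])c1>>C[C:2]1(C)[C:8](=O)[C:5](c2cccs2)=[CH:6]1`. C2 carries the two methyl groups, C8 carries the oxygen, C5 carries the thiophene ring and C6 carries the hydrogen. C2-C8 drops to a single bond, and C5-C6 is drawn triple on the left and double on the right. The four atoms C2, C8, C5 and C6 make up a four-membered ring in the product. The step drawn here, read from left to right, is a [2+2] cycloaddition of a ketene with an alkyne to a cyclobutenone.

We have one set of geometries to work with. The saddle point and the minima on both sides are optimised at B3LYP-D3(BJ)/def2-SVP, and each of the other levels is a single point on those geometries. That leaves us two questions. How high is the barrier at each level? And how far does each barrier differ from the one at the geometry's own level? Before we write anything down, we fix the convention: barriers are counted from the separated molecules; unless something else is named they are given in electronic energy, in the gas phase, at B3LYP-D3(BJ)/def2-SVP.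

We begin with the optimisation itself, which gives a 22.9 kcal/mol barrier in electronic energy above the separated molecules at B3LYP-D3(BJ)/def2-SVP in the gas phase. Next on the board we write a 28.4 kcal/mol barrier in electronic energy above the separated molecules at B3LYP/6-31G(d)//B3LYP-D3(BJ)/def2-SVP in the gas phase. Beside it goes a 20.2 kcal/mol barrier in electronic energy above the separated molecules at PBE0-D3(BJ)/def2-SVP//B3LYP-D3(BJ)/def2-SVP in the gas phase. Then the calculation adds a 27.1 kcal/mol barrier in electronic energy above the separated molecules at M06-2X/6-31G(d)//B3LYP-D3(BJ)/def2-SVP in the gas phase. The column closes with a 30.1 kcal/mol barrier in electronic energy above the separated molecules at M06-2X/def2-TZVP//B3LYP-D3(BJ)/def2-SVP in the gas phase.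

What about the two ends of the step? Here we begin with a reaction energy in electronic energy between the separate, relaxed molecules of the two sides at B3LYP-D3(BJ)/def2-SVP in the gas phase that comes to -47.6 kcal/mol. Under it we note a reaction energy in electronic energy between the separate, relaxed molecules of the two sides at B3LYP/6-31G(d)//B3LYP-D3(BJ)/def2-SVP in the gas phase that comes to -42.7 kcal/mol. The next line carries a reaction energy in electronic energy between the separate, relaxed molecules of the two sides at PBE0-D3(BJ)/def2-SVP//B3LYP-D3(BJ)/def2-SVP in the gas phase that comes to -56.8 kcal/mol. Then we have a reaction energy in electronic energy between the separate, relaxed molecules of the two sides at M06-2X/6-31G(d)//B3LYP-D3(BJ)/def2-SVP in the gas phase that comes to -48.8 kcal/mol. This column closes with a reaction energy in electronic energy between the separate, relaxed molecules of the two sides at M06-2X/def2-TZVP//B3LYP-D3(BJ)/def2-SVP in the gas phase that comes to -41.4 kcal/mol.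

Now we return to the barriers and take the differences, line by line, in the same order. Set against B3LYP-D3(BJ)/def2-SVP, B3LYP/6-31G(d)//B3LYP-D3(BJ)/def2-SVP raises the barrier, counted from the separated molecules, by 5.5 kcal/mol, both in electronic energy in the gas phase. On the next line, set against B3LYP-D3(BJ)/def2-SVP, PBE0-D3(BJ)/def2-SVP//B3LYP-D3(BJ)/def2-SVP lowers the barrier, counted from the separated molecules, by 2.7 kcal/mol, both in electronic energy in the gas phase. On the third line, set against B3LYP-D3(BJ)/def2-SVP, M06-2X/6-31G(d)//B3LYP-D3(BJ)/def2-SVP raises the barrier, counted from the separated molecules, by 4.2 kcal/mol, both in electronic energy in the gas phase. And on the closing line, set against B3LYP-D3(BJ)/def2-SVP, M06-2X/def2-TZVP//B3LYP-D3(BJ)/def2-SVP raises the barrier, counted from the separated molecules, by 7.2 kcal/mol, both in electronic energy in the gas phase.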